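The reactant `C/[N:1]=[CH:7]\[C@@:6](C)(O)[NH2:5]` is an open chain. N1 carries a methyl group and is doubly bonded to C7, which bears one hydrogen. C7 is joined to C6, a carbon with four different partners: C7, a methyl group, a hydroxyl group and the amino nitrogen N5. In the product `C[N:1]1[C@H:7]([NH2:5])[C@:6]1(C)O` the atoms N1, C7 and C6 make a ring of three atoms, and the amino group sits on C7.

Which bonds must change to get from one drawing to the other? C6-N5 breaks, N5-C7 forms and C6-N1 forms. C7-N1 drops to a single bond. The amino group therefore moves from one carbon to its neighbour while N1 closes the ring onto the carbon that the amino group has left.

What would one expect from the structures alone? The forecaster pictured the lone pair of N1 pushing into C6 while N5 departs, with the hydroxyl and methyl groups on C6 expected to help that carbon through its electron deficiency. It mistakenly assumed that C7, which as an imine carbon is already electrophilic, would become so only through this closure, and reasoned from this that the migrating nitrogen could be captured there only afterwards. The forecaster concluded that C6-N1 would change before N5-C7 and that the path would run in two stages through its one transition state. A neutral amino group was thought to be a poor leaving group, and the forecaster assumed an unscreened separation of charge. The forecaster judged that making a small ring from an open chain should put the product above the reactant, so it expected a late transition state. The forecaster weighed these costs against the help from the hydroxyl group and the internal nucleophile when it guessed the barrier.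

Now the path itself, from the reactant end. Two conventions come in here: the bond orders are of Wiberg's kind, in the IAO basis, and what follows is electronic energy at B3LYP-D3(BJ)/def2-SVP in the gas phase wherever nothing else is named, with each barrier counted from the minimum at the reactant end of the path.

Where do the three bonds that form or break stand on the way up? In the calculation, 24% into the stretch of the path in which the bonds change, the electronic energy at B3LYP-D3(BJ)/def2-SVP in the gas phase stands at 58.2 kcal/mol above the minimum at the reactant end of the path; N5-C7 is 1.73 Å long (bond order 0.50), C6-N1 is 2.53 Å long (0.07), C6-N5 is 1.84 Å long (0.60).

Where is the top? The transition state comes at 36% of the stretch of the path in which the bonds change. The climb to it comes out as a 66.2 kcal/mol barrier in electronic energy above the minimum at the reactant end of the path at B3LYP-D3(BJ)/def2-SVP in the gas phase. On the same geometries the second method yields a 67.5 kcal/mol barrier in electronic energy above the minimum at the reactant end of the path at ωB97M-V/def2-TZVP//B3LYP-D3(BJ)/def2-SVP in the gas phase. Regarding the height, the blind forecast of 48.0 kcal/mol for the barrier in electronic energy above the minimum at the reactant end of the path at B3LYP-D3(BJ)/def2-SVP in the gas phase lies 18.2 kcal/mol under the calculated value.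

How does that place on the path rank as a position? The blind forecast that the transition state would be late does not hold: judged by how far the bond changes have come, the transition state is central.

The bond to look at next is the one that closes the ring, C6-N1, alongside what remains between C6 and N5. Beyond the top, 50% into the stretch of the path in which the bonds change, the electronic energy at B3LYP-D3(BJ)/def2-SVP in the gas phase stands at 61.6 kcal/mol above the minimum at the reactant end of the path; N5-C7 is 1.49 Å long (bond order 0.91), C6-N1 is 2.42 Å long (0.34), C6-N5 is 2.28 Å long (0.10).

Do the bonds change in one go or in sequence? For the two bonds of the migrating nitrogen, along the path N5-C7 and C6-N5 change together. For the ring closure, along the path C6-N1 lags behind C6-N5. As to the sequence, the blind forecast that C6-N1 would change before N5-C7 along the path does not hold: along the path N5-C7 changes before C6-N1.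

How many stages does the path have? The forecast that the path would run in two stages does not hold: the path has a single stage.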